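In `CC(C)(C)/[CH:3]=[CH:7]/[CH2:1][Se@@:2](C)=[O:9]>>CC(C)(C)[C@H:3]([O:9][Se:2]C)[CH:7]=[CH2:1]`, the bond C3-O9 has to be made and the bond C1-Se2 has to be broken. As drawn, from left to right, this step is a [2,3]-sigmatropic rearrangement of an allylic sulfoxide or selenoxide (the Mislow-Evans type). The reactant `C[Se@@:2](=[O:9])[CH2:1]/[CH:7]=[CH:3]/C(C)(C)C` is a selenoxide. Its selenium atom Se2 carries three groups as drawn: a methyl group, the oxygen O9 through a double bond, and the allylic chain through the methylene carbon C1. Se2 is a stereocentre, and the drawing gives its configuration. Along the chain, C1 is joined to C7, and C7 is joined to C3 by a double bond with the E configuration. C7 and C3 each bear one hydrogen. C3 also bears a tert-butyl group, which stands outside the set of reacting atoms, as does the methyl group on Se2. The atoms O9 and C3 lie at the two ends of the sequence O9, Se2, C1, C7, C3. Three other bonds change their order: C3-C7 drops to a single bond, C7-C1 rises to a double bond, and Se2-O9 drops to a single bond. At the saddle point, these reacting atoms form a ring of five atoms. The product `[CH2:1]=[CH:7][C@@H:3]([O:9][Se:2]C)C(C)(C)C` has a terminal vinyl group, with C1 as its methylene end. C3 is a new stereocentre bearing hydrogen, the tert-butyl group, C7 and O9. O9 links C3 to Se2, and Se2 now bears only O9 and its methyl group. Electronic energies in the gas phase, barriers from the reactant at its lowest located minimum; both levels on geometries from B3LYP-D3(BJ)/def2-SVP. 7.1 kcal/mol at B3LYP-D3(BJ)/def2-SVP, 10.0 kcal/mol at B3LYP-D3(BJ)/def2-TZVP: this step's barrier moves by +2.9 kcal/mol between the two. Eight of ten of the 99 steps of its class computed alike show a move between +2.4 kcal/mol and +7.2 kcal/mol, with a median of +5.9 kcal/mol: this step lies inside that span. The barrier at B3LYP-D3(BJ)/def2-SVP with the class's median added came within 3.5 kcal/mol of the barrier at B3LYP-D3(BJ)/def2-TZVP in eight of ten or more of these steps: allow for as much on a next step of the class. For this step too the sum came within the allowance: 13.0 kcal/mol, 3.0 kcal/mol from its barrier at B3LYP-D3(BJ)/def2-TZVP; taken as it is, the barrier at B3LYP-D3(BJ)/def2-SVP misses that at B3LYP-D3(BJ)/def2-TZVP by 2.9 kcal/mol; this step is one of the 99 steps counted.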